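Student: What does this open-chain molecule turn into, and which of its bonds are new and which are gone?

Tutor: Begin with the groups at the two atoms that join, in the reaction as drawn: `C/[N:3]=[C:4](\C(F)(F)F)[CH-:2][N+:5]#[C:9]c1ccccc1Cl>>C[n:3]1[c:4](C(F)(F)F)[cH:2][n:5][c:9]1-c1ccccc1Cl`. N3 carries a methyl group, and C9 carries an ortho-chlorophenyl ring. The next atom along from N3 is C4, and C4 carries a trifluoromethyl group. The step drawn here, read from left to right, is a ring closure of a C-imidoyl nitrile ylide to an imidazole. Walk along the reactant from one end to the other and you pass five atoms in a chain: N3, C4, C2, N5 and C9. N3 and C4 share a double bond as drawn. C2 carries one hydrogen and a formal negative charge. N5 carries a formal positive charge and shares a triple bond with C9. The two charges stand on neighbouring atoms, and the reactant as a whole is neutral. The product is a neutral imidazole, a ring of five atoms with no formal charges left on it. The new bond is C9-N3, which joins the two ends of the chain and closes that ring. No connection between two atoms is lost. Within the ring, drawn with alternating double bonds, C4-N3 drops to a single bond. C2-C4 rises to a double bond. C9-N5 drops from a triple to a double bond.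

The two reaction energies told here are taken between the reactant and the product, each at its lowest located minimum, as the product side's energy less the reactant side's; throughout this class one molecule becomes another; geometries, harmonic frequencies and energies are all computed at B3LYP-D3(BJ)/def2-SVP in the gas phase. This step's reaction energy: -61.9 kcal/mol in electronic energy, -58.7 kcal/mol with zero-point energy; the correction is +3.2 kcal/mol. Zero-point energy is what vibrations hold even at absolute zero, and the correction is its change from the reactant side to the product side; no molecule is gained or lost here, so the correction reflects stiffer or softer vibrations, not more or fewer of them. Leaving the class aside and counting all 17,607 computed steps in which one molecule becomes another, none larger than 26 non-hydrogen atoms, the correction has a median of 0.0 kcal/mol, and four in five lie between -0.9 kcal/mol and +1.9 kcal/mol; so the rule by the count of molecules reads, for a step of no known class: its electronic reaction energy unchanged, with 1.9 kcal/mol as the margin. Narrowed to this class (77 counted steps) the median correction is +3.0 kcal/mol and four in five fall between +2.7 kcal/mol and +3.3 kcal/mol; the step told here stands inside that range. The class's own rule puts the reaction energy with zero-point energy of a further step of the class at its electronic reaction energy plus 3.0 kcal/mol, margin 0.3 kcal/mol, and at least four in five of the counted corrections lie that near the median; such a margin covers the correction alone and says nothing of how accurate either reaction energy is. Here the rule by the count of molecules leaves -61.9 kcal/mol as it stands, and the calculation gives -58.7 kcal/mol: a gap of 3.2 kcal/mol, outside that rule's margin of 1.9 kcal/mol. The class's rule on this step: -61.9 kcal/mol plus 3.0 kcal/mol gives -58.9 kcal/mol, which lies 0.2 kcal/mol from the computed -58.7 kcal/mol, inside the class's margin of 0.3 kcal/mol; on this step the class's rule is the closer of the two. On the same geometries the more reliable ωB97M-V/def2-TZVP gives this step an electronic reaction energy of -71.0 kcal/mol.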